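`FC(F)[CH2:8][OH:5].C/[N:2]=[CH:6]/C1CCC1`

Notes to self on this one, starting from what is drawn. On the alcohol side, C8 carries the hydroxyl oxygen O5, which holds H5; C8 also holds H8, and its neighbour is a difluoromethyl group. On the imine side, N2 carries a methyl group and is double-bonded to C6. C6 holds a cyclobutyl group and one hydrogen. The full step: `FC(F)[CH2:8][OH:5].C/[N:2]=[CH:6]/C1CCC1>>FC(F)[CH:8]=[O:5].C[NH:2][CH2:6]C1CCC1`.

The step drawn here, read from left to right, is an uncatalysed transfer of two hydrogens from an alcohol to an imine.

Reading the two sides against each other, H8 moves from C8 to C6 and H5 moves from O5 to N2. So H8-C8 and O5-H5 break, while H8-C6 and H5-N2 form. C8-O5 rises to a double bond and C6-N2 drops to a single bond.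

The forecaster reasoned that all of this would happen in one transition state with no catalyst to help. It pictured H5 travelling as a proton and H8 as a hydride. The forecaster expected this to be costly because the proton and the hydride would have to travel at once. It also expected the difluoromethyl group to draw electron density from C8 and make H8 less willing to leave. On the energy of the whole step, the forecaster judged alcohol oxidation and imine reduction to be roughly balanced in the parent case. It reasoned that the fluorines would make the aldehyde less favourable, and it expected them to decide the sign and leave the step uphill.

Now for actual energies. Here the level is ωB97M-V/def2-TZVP//B3LYP-D3(BJ)/def2-SVP in the gas phase, energies are told in electronic energy and a barrier is measured from the separated molecules, save where something else is named. The calculation gives a barrier that comes to 26.9 kcal/mol in electronic energy above the separated molecules at ωB97M-V/def2-TZVP//B3LYP-D3(BJ)/def2-SVP in the gas phase. The blind forecast of 41.0 kcal/mol for the barrier in electronic energy above the separated molecules at ωB97M-V/def2-TZVP//B3LYP-D3(BJ)/def2-SVP in the gas phase came out 14.1 kcal/mol too high.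

Where does the count start? The two partners also form a complex, and that is a second zero. Counted from there, the same saddle point has a barrier that comes to 37.8 kcal/mol in electronic energy above the complex of the two partners at ωB97M-V/def2-TZVP//B3LYP-D3(BJ)/def2-SVP in the gas phase.

Next, the distance between the two zeros on the geometry's own footing. Counted from the complex of the two partners the barrier in electronic energy at B3LYP-D3(BJ)/def2-SVP in the gas phase is 16.0 kcal/mol higher than counted from the separated molecules. The depth of the complex is no sharp number here: in a double-zeta basis close partners borrow each other's basis functions, and that lowers both the complex and the transition state by a few kcal/mol against the separated molecules.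

Now the same structures under other methods. On the geometries optimised at B3LYP-D3(BJ)/def2-SVP, the saddle point's and those of the minima on both sides, the barrier in electronic energy above the separated molecules in the gas phase comes to 16.2 kcal/mol at B3LYP-D3(BJ)/def2-SVP, 26.7 kcal/mol at M06-2X/6-311+G(d,p), 15.5 kcal/mol at PBE0-D3(BJ)/def2-SVP, 20.1 kcal/mol at ωB97X-D/def2-SVP and 26.9 kcal/mol at ωB97M-V/def2-TZVP.

Worth writing the shifts out one at a time. With B3LYP-D3(BJ)/def2-SVP as the reference, M06-2X/6-311+G(d,p)//B3LYP-D3(BJ)/def2-SVP gives a barrier, counted from the separated molecules, that is 10.5 kcal/mol higher, in electronic energy in the gas phase. With B3LYP-D3(BJ)/def2-SVP as the reference, ωB97X-D/def2-SVP//B3LYP-D3(BJ)/def2-SVP gives a barrier, counted from the separated molecules, that is 3.9 kcal/mol higher, in electronic energy in the gas phase. With B3LYP-D3(BJ)/def2-SVP as the reference, PBE0-D3(BJ)/def2-SVP//B3LYP-D3(BJ)/def2-SVP moves the barrier, counted from the separated molecules, by no more than 0.7 kcal/mol, in electronic energy in the gas phase: the two values count as about the same.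

Last, where the step leads once the aldehyde and the amine have formed.

The step has a 12.9 kcal/mol reaction energy in electronic energy between the minima at the two ends of the path at ωB97M-V/def2-TZVP//B3LYP-D3(BJ)/def2-SVP in the gas phase.

The path also shows a 13.4 kcal/mol reaction energy in electronic energy between the minima at the two ends of the path at B3LYP-D3(BJ)/def2-SVP in the gas phase.

The two sides show a 4.6 kcal/mol reaction energy in electronic energy between the separate, relaxed molecules of the two sides at ωB97M-V/def2-TZVP//B3LYP-D3(BJ)/def2-SVP in the gas phase.

The blind forecast of 5.0 kcal/mol for the reaction energy in electronic energy between the separate, relaxed molecules of the two sides at ωB97M-V/def2-TZVP//B3LYP-D3(BJ)/def2-SVP in the gas phase came out 0.4 kcal/mol too high, which counts as a hit.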